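`Fc1ccccc1[C:4]#[N+:9][S-:2].C[Se][CH:8]=[CH2:6]>>C[Se][C@@H:8]1[S:2][N:9]=[C:4](c2ccccc2F)[CH2:6]1`

`Fc1ccccc1[C:4]#[N+:9][S-:2].C[CH:8]=[CH2:6]>>C[C@H:8]1[S:2][N:9]=[C:4](c2ccccc2F)[CH2:6]1`

The pair shown is made of two reactions of a single class: each time, from left to right as drawn, a 1,3-dipolar cycloaddition of a nitrile sulfide to an alkene.

The single change between the two drawings is the group on C8: a methylseleno group in the methylseleno member, a methyl group in the methyl member. Left-hand side of both: two separate molecules. One is the nitrile sulfide, with its fluorophenyl ring on C4 and the chain C4, N9, S2, drawn with a triple bond C4-N9, a formal plus on N9 and a formal minus on S2. The other is the alkene, with the double bond C6-C8; C6 is the methylene end. Right-hand side of both: one molecule, a five-membered ring made of S2, N9, C4, C6 and C8, with no formal charges. New on this side are two bonds, C4-C6 and S2-C8. Gone are one of the three bonds between C4 and N9, which are drawn double in the ring, and one of the two between C6 and C8: C6-C8 drops to a single bond. On the left-hand side the changed group stands on the alkene carbon C8; on the right-hand side it stands on the ring carbon C8, bonded to S2 and C6. On both sides, then, it sits directly on an atom whose bonds change.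

The reaction energies compared are electronic ones, from the single level B3LYP-D3(BJ)/def2-SVP; both reaction energies are defined alike: the difference between the separate, relaxed molecules of the two sides, with the left-hand side subtracted; in the solvent model no structure is relaxed again: reactants and products stand as optimised in the gas phase; which member has the lower, that is the more negative, reaction energy is said only for differences above 1.0 kcal/mol. In the gas phase, -45.0 kcal/mol is computed as the reaction energy of the methylseleno member, -45.8 kcal/mol as that of the methyl member, 0.8 kcal/mol from each other: no lower member is named. In a conductor-like polarizable continuum model of acetonitrile the reaction energy of the methylseleno member is -43.0 kcal/mol and that of the methyl member -44.1 kcal/mol, so that the methyl member lies 1.1 kcal/mol lower. The difference, the methyl member's reaction energy less the methylseleno member's, is itself a reaction energy: that of a formal exchange, the methyl member's reaction run forwards and the methylseleno member's run backwards. Between the gas phase and the conductor-like model of acetonitrile the shifts in reaction energy are +2.0 kcal/mol for the methylseleno member, +1.7 kcal/mol for the methyl member; that takes the difference from -0.8 kcal/mol to -1.1 kcal/mol: a change of 0.3 kcal/mol. Within the class (1,131 counted pairs from 621 reactions), the median sizes are 2.7 kcal/mol for the shift of a reaction energy and 0.8 kcal/mol for the change of a difference; in eight pairs out of ten the change stays at 1.6 kcal/mol or less; for the 879 pairs that can be ranked in the gas phase, the ranking in the conductor-like model of acetonitrile is the same in 811, reversed in 2 and too close to call in 66; the pairs counted for the class include this pair. For a pair of the class that was not counted, the difference in the gas phase serves as the estimate in the conductor-like model of acetonitrile, to within 1.6 kcal/mol eight times out of ten; in 811 of the 879 ranked pairs the lower member stays the same; a difference changes by 0.8 kcal/mol in the median, a reaction energy on its own shifts by 2.7 kcal/mol: at least twice as much; what is measured is the change of medium, not the error of the continuum model. For this pair the rule is off by 0.3 kcal/mol, a miss within the 1.6 kcal/mol that covers eight pairs in ten; and a ranking is possible in the conductor-like model of acetonitrile (the methyl member lower) but not in the gas phase.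

How often such an estimate holds was counted on some computed cases of the class; for further cases it may hold less often.

B3LYP-D3(BJ)/def2-SVP puts the gas-phase reaction energies too high: on the same geometries ωB97M-V/def2-TZVP gives -52.6 kcal/mol for the methylseleno member and -53.3 kcal/mol for the methyl member.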